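Two bonds have to be made in `CCC[c:9]1[n:1][n:10][cH:6][n:2][n:4]1.CO[C:5]#[CH:7]>>CCC[C@:9]12[N:1]=[N:10][C@H:6]([N:2]=[N:4]1)[C:5](OC)=[CH:7]2`: C9-C7 and C6-C5. Nothing comes apart outright. C9 carries the propyl chain and C6 a hydrogen. C5 carries the methoxy group and C7 a hydrogen. C7-C5 is triple in the alkyne and double in the product. N1-N10 rises to a double bond, and so does N4-N2. C9-N1 drops to a single bond, and so do C9-N4, N10-C6 and N2-C6. The azine ring holds four nitrogen atoms and two carbon atoms. I have the atoms straight now.

As drawn, from left to right, this step is a Diels-Alder reaction of an azine with an alkyne.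

Three questions stand open. How high is the climb from the separated molecules to the saddle point? What becomes of that height when I change the kind of energy? What becomes of it when I change the level on the same geometries?

I fix my convention. What follows is electronic energy at ωB97M-V/def2-TZVP on geometries from B3LYP-D3(BJ)/def2-SVP in the gas phase, with each barrier counted from the separated molecules, wherever nothing else is named. For this saddle point the calculation finds a 16.2 kcal/mol barrier at ωB97M-V/def2-TZVP//B3LYP-D3(BJ)/def2-SVP in the gas phase, in electronic energy, above the separated molecules.

Now I go through the kinds of energy, one at a time. With zero-point energy included, the saddle point carries a 17.2 kcal/mol barrier at ωB97M-V/def2-TZVP//B3LYP-D3(BJ)/def2-SVP in the gas phase, in electronic energy with zero-point energy, above the separated molecules. For enthalpy I get a 16.5 kcal/mol barrier at ωB97M-V/def2-TZVP//B3LYP-D3(BJ)/def2-SVP in the gas phase, in enthalpy, above the separated molecules. Free energy comes next, and the computed value is a 30.5 kcal/mol barrier at ωB97M-V/def2-TZVP//B3LYP-D3(BJ)/def2-SVP in the gas phase, in free energy (harmonic, 1 atm), above the separated molecules.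

I still have the soft vibrations to deal with. The treatment after Grimme gives each vibration an entropy between that of a harmonic oscillator and that of a free rotor, nearer the rotor the softer the vibration, while zero-point energy and enthalpy stay harmonic. With that treatment I have a 30.6 kcal/mol barrier at ωB97M-V/def2-TZVP//B3LYP-D3(BJ)/def2-SVP in the gas phase, in free energy (low modes after Grimme, 1 atm), above the separated molecules.

Then I change the standard state. The harmonic treatment now gives a 28.6 kcal/mol barrier at ωB97M-V/def2-TZVP//B3LYP-D3(BJ)/def2-SVP in the gas phase, in free energy (harmonic, 1 M), above the separated molecules. The treatment after Grimme now gives a 28.7 kcal/mol barrier at ωB97M-V/def2-TZVP//B3LYP-D3(BJ)/def2-SVP in the gas phase, in free energy (low modes after Grimme, 1 M), above the separated molecules.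

That settles the kinds of energy, and I turn to the level. Keeping the structures of the saddle point and of the minima on both sides as B3LYP-D3(BJ)/def2-SVP gave them, the barrier in electronic energy above the separated molecules in the gas phase is 12.6 kcal/mol at B3LYP-D3(BJ)/def2-SVP, 16.6 kcal/mol at M06-2X/def2-TZVP, 12.0 kcal/mol at PBE0-D3(BJ)/def2-TZVP, 19.3 kcal/mol at ωB97X-D/def2-TZVP and 16.2 kcal/mol at ωB97M-V/def2-TZVP.

I take the shifts one by one. Beginning with the first functional on my list, in electronic energy in the gas phase, the change from B3LYP-D3(BJ)/def2-SVP to M06-2X/def2-TZVP//B3LYP-D3(BJ)/def2-SVP raises the barrier, counted from the separated molecules, by 4.0 kcal/mol. Next, in electronic energy in the gas phase, the change from B3LYP-D3(BJ)/def2-SVP to PBE0-D3(BJ)/def2-TZVP//B3LYP-D3(BJ)/def2-SVP moves the barrier, counted from the separated molecules, by 0.6 kcal/mol: the two values count as about the same. Then, in electronic energy in the gas phase, the change from B3LYP-D3(BJ)/def2-SVP to ωB97X-D/def2-TZVP//B3LYP-D3(BJ)/def2-SVP raises the barrier, counted from the separated molecules, by 6.7 kcal/mol.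

Where does the step lead? The step has a reaction energy of -40.7 kcal/mol at B3LYP-D3(BJ)/def2-SVP in the gas phase, in electronic energy, between the minima at the two ends of the path. It also has a reaction energy of -43.3 kcal/mol at ωB97M-V/def2-TZVP//B3LYP-D3(BJ)/def2-SVP in the gas phase, in electronic energy, between the minima at the two ends of the path.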